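As drawn, `C/[CH:4]=[CH:1]/[CH2:8][O:6]/[CH:7]=[CH:5]/c1cc(F)cc(F)c1>>C[C@@H:4]([CH:1]=[CH2:8])[C@@H:5](c1cc(F)cc(F)c1)[CH:7]=[O:6]` places a methyl group on C4 and a phenyl ring bearing two fluorines on C5. The oxygen O6 stands between the methylene carbon C8 and the carbon C7. C7 is double-bonded to C5, and C8 is attached to C1, which is double-bonded to C4. The bond C5-C4 forms and O6-C8 breaks. C7-O6 and C8-C1 each rise to a double bond, while C5-C7 and C1-C4 each drop to a single bond. The step drawn here, read from left to right, is a Claisen-type [3,3]-sigmatropic rearrangement of an allyl vinyl or allyl aryl ether, sulfide or amine. At the transition state the reacting atoms form a ring of six atoms, arranged as a chair.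

From the structures alone, the forecaster pictured a concerted step. It reasoned that the aryl group should lend some stabilization to the character developing at C5. It also reasoned that the two fluorines should make C5 somewhat more electrophilic and should lower the barrier slightly. For the overall change, the forecaster reasoned that trading a carbon-oxygen single bond and a carbon-carbon double bond for a carbon-carbon single bond and a carbon-oxygen double bond would be strongly favourable. The forecaster thought that conjugation lost from the reactant would moderate this gain, and that the step would remain clearly downhill.

How high, then, is the saddle point? Unless something else is named, an energy here is an electronic energy at ωB97M-V/def2-TZVP on geometries from B3LYP-D3(BJ)/def2-SVP in the gas phase and a barrier is counted from the reactant at its lowest located minimum. The calculation arrives at a 30.6 kcal/mol barrier at ωB97M-V/def2-TZVP//B3LYP-D3(BJ)/def2-SVP in the gas phase, in electronic energy, above the reactant at its lowest located minimum. The blind forecast of 26.0 kcal/mol for the barrier in electronic energy above the reactant at its lowest located minimum at ωB97M-V/def2-TZVP//B3LYP-D3(BJ)/def2-SVP in the gas phase lies 4.6 kcal/mol under the calculated value.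

Other levels can be applied to the same structures. Keeping the structures of the saddle point and of the minima on both sides as B3LYP-D3(BJ)/def2-SVP gave them, the barrier in electronic energy above the reactant at its lowest located minimum in the gas phase is 24.6 kcal/mol at B3LYP-D3(BJ)/def2-SVP, 28.1 kcal/mol at PBE0-D3(BJ)/def2-SVP, 29.0 kcal/mol at ωB97X-D/6-311+G(d,p) and 30.6 kcal/mol at ωB97M-V/def2-TZVP. Two of these values can also be read as shifts. Set against B3LYP-D3(BJ)/def2-SVP, PBE0-D3(BJ)/def2-SVP//B3LYP-D3(BJ)/def2-SVP raises the barrier, counted from the reactant at its lowest located minimum, by 3.5 kcal/mol; both barriers are in electronic energy in the gas phase. Set against B3LYP-D3(BJ)/def2-SVP, ωB97X-D/6-311+G(d,p)//B3LYP-D3(BJ)/def2-SVP raises the barrier, counted from the reactant at its lowest located minimum, by 4.4 kcal/mol; both barriers are in electronic energy in the gas phase.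

Continuum treatments of two solvents come last. The barrier, counted from the reactant at its lowest located minimum, falls by 1.2 kcal/mol on the way from the gas phase into a conductor-like polarizable continuum model of acetonitrile, at B3LYP-D3(BJ)/def2-SVP, in electronic energy. With the other model, the barrier, counted from the reactant at its lowest located minimum, moves by 0.2 kcal/mol on the way from the gas phase into the SMD (solvation model based on density) continuum model of acetonitrile, at B3LYP-D3(BJ)/def2-SVP, in electronic energy: the two values count as about the same. For the second solvent, the barrier, counted from the reactant at its lowest located minimum, moves by 0.6 kcal/mol on the way from the gas phase into a conductor-like polarizable continuum model of toluene, at B3LYP-D3(BJ)/def2-SVP, in electronic energy: the two values count as about the same. With its other model, the barrier, counted from the reactant at its lowest located minimum, moves by 0.3 kcal/mol on the way from the gas phase into the SMD (solvation model based on density) continuum model of toluene, at B3LYP-D3(BJ)/def2-SVP, in electronic energy: the two values count as about the same.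

What remains is where the step leads. The path yields a -9.5 kcal/mol reaction energy at B3LYP-D3(BJ)/def2-SVP in the gas phase, in electronic energy, between the minima at the two ends of the path. The calculation then shows a -13.2 kcal/mol reaction energy at ωB97M-V/def2-TZVP//B3LYP-D3(BJ)/def2-SVP in the gas phase, in electronic energy, between the minima at the two ends of the path. It also reaches a -12.7 kcal/mol reaction energy at ωB97M-V/def2-TZVP//B3LYP-D3(BJ)/def2-SVP in the gas phase, in electronic energy, between the reactant and the product, each at its lowest located minimum. The blind forecast of -19.0 kcal/mol for the reaction energy in electronic energy between the reactant and the product, each at its lowest located minimum at ωB97M-V/def2-TZVP//B3LYP-D3(BJ)/def2-SVP in the gas phase lies 6.3 kcal/mol under the calculated value.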